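Let us draw the two molecules side by side, `[CH2:6]=[C:2](C)C` on the left and `C[CH:1]([OH:3])C(N)=O` on the right, and begin with what sits on the atoms that react. On the left, C2 carries two methyl groups and a double bond to C6, and C6 is a methylene end. On the right, C1 carries a methyl group, an amide group, the hydrogen H1 and the oxygen O3, and O3 carries the hydrogen H3. So H1 and H3 sit on neighbouring atoms, C1 and O3.

Across the arrow we write `C[C:1](=[O:3])C(N)=O` and `C[CH:2](C)[CH3:6]`. Reading the two sides against each other, C2-H1 forms and C6-H3 forms, and H1-C1 breaks and H3-O3 breaks. C1-O3 rises to a double bond, and C2-C6 drops to a single bond. That makes two bonds formed and two broken, with C1, O3, H3, C6, C2 and H1 in a ring of six atoms at the transition state. The methyl groups and the amide group stay outside that ring.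

What can be said from the structures alone? Let us take the forecaster's reasoning one thread at a time. The forecaster reasoned that two strong bonds would have to stretch before the new bonds repay the cost. The amide group next to C1 should help a little, by weakening H1-C1 through its electron withdrawal. It guessed a value for the barrier from that cost, with no metal or base present to lower it. The forecaster reasoned that H3 would go as a proton to the unsubstituted carbon C6. Positive character should then build on C2, the tertiary carbon with the two methyl groups. That carbon would then receive H1 as a hydride-like hydrogen. The forecaster concluded that C6-H3 would run ahead and that C2-H1 would complete after the transition state. The forecaster expected a central transition state, since it assumed weakly bound partners and a reaction between thermoneutral and exothermic. It expected a single stage despite that unevenness, one continuous descent with no hidden intermediate.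

Let us now walk the path from the reactant end towards the product end. The level is B3LYP-D3(BJ)/def2-SVP in the gas phase and the energies are given in electronic energy, unless something else is named; a barrier is counted from the complex of the two partners. The charges are IAO charges and the bond orders are of Wiberg's kind, in the IAO basis. We keep our eyes on four bonds: the two new contacts that H1 and H3 make with the carbons of the double bond, and the two old bonds that tie them to C1 and O3. Take a point on the climb and look at where these four stand. At 26% of the stretch of the path in which the bonds change the electronic energy at B3LYP-D3(BJ)/def2-SVP in the gas phase is 21.0 kcal/mol above the complex of the two partners, with C2-H1 at 1.68 Å (bond order 0.11), C6-H3 at 1.64 Å (0.15), H1-C1 at 1.11 Å (0.80), H3-O3 at 1.01 Å (0.72).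

Where is the top of the climb? The transition state comes at 41% of the stretch of the path in which the bonds change. The climb to that saddle point comes out as a 32.0 kcal/mol barrier in electronic energy above the complex of the two partners at B3LYP-D3(BJ)/def2-SVP in the gas phase. Beside it we write a 40.0 kcal/mol barrier in electronic energy above the complex of the two partners at ωB97M-V/def2-TZVP//B3LYP-D3(BJ)/def2-SVP in the gas phase. On the height, the blind forecast of 42.0 kcal/mol for the barrier in electronic energy above the complex of the two partners at B3LYP-D3(BJ)/def2-SVP in the gas phase came out 10.0 kcal/mol too high. The blind forecast that the transition state would be central holds: judged by how far the bond changes have come, the transition state is central.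

Do the four bonds change together or one after the other? We take the two new bonds at the carbons of the double bond. C6-H3 is half changed at 41% of the stretch of the path in which the bonds change, and C2-H1 is half changed at 47% of that stretch. Now we cross to the two old bonds on the other side of the ring. H3-O3 is half changed at 41% of that stretch, and H1-C1 is half changed at 46% of that stretch. H3-O3 and C6-H3 are about equally far along at the transition state. As for the sequence of the two new bonds, the blind forecast that C6-H3 would change before C2-H1 along the path has the numbers leaning in its favour: they put C6-H3 ahead, though not by enough on every measure for a firm call.

And the shape of the whole path? The forecast that the path would run in one stage holds: the path runs in one stage.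

Beyond the saddle point, we ask where the same four bonds stand at the far edge of the stretch. At 100% of the stretch of the path in which the bonds change the electronic energy at B3LYP-D3(BJ)/def2-SVP in the gas phase is 0.7 kcal/mol above the complex of the two partners, with C2-H1 at 1.10 Å (bond order 0.87), C6-H3 at 1.10 Å (0.93), H1-C1 at 1.82 Å (0.06), H3-O3 at 1.97 Å (0.03). At 100% of that stretch the path is not yet at its end: the energy there lies 11.8 kcal/mol above the minimum at the product end of the path. The step comes with a reaction energy of -11.1 kcal/mol in electronic energy between the minima at the two ends of the path at B3LYP-D3(BJ)/def2-SVP in the gas phase.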